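`c1coc([C:2]([CH:7]=[CH2:4])=[O:8])c1.C1C[CH:5]=[CH:3]O1`

Six atoms carry every change of bonding in this step: O8, C2, C7 and C4 of the furyl vinyl ketone `C=CC(=O)c1ccco1`, and C5 and C3 of the cyclic enol ether `C1=COCC1`. In labelled form the reaction is `c1coc([C:2]([CH:7]=[CH2:4])=[O:8])c1.C1C[CH:5]=[CH:3]O1>>c1coc([C:2]2=[CH:7][CH2:4][C@H:5]3CCO[C@H:3]3[O:8]2)c1`. Within the ketone, O8 is doubly bonded to C2, C2 is singly bonded to C7, and C7 is doubly bonded to the terminal methylene C4; the furan ring hangs on C2 and keeps its bonds throughout. Within the second molecule, C3 bears the ring oxygen and is doubly bonded to C5. Two bonds form: C4-C5 is a new bond between carbons, and O8-C3 is a new bond between oxygen and carbon. In the drawn product C7-C2 rises to a double bond, while C4-C7, C2-O8 and C5-C3 each drop to a single bond. The product `[CH:7]1=[C:2](c2ccco2)[O:8][C@@H:3]2OCC[C@@H:5]2[CH2:4]1` thus holds a new ring of six atoms fused to the ring of five atoms that the enol ether brought along, and C3 now carries two oxygen atoms. At the saddle point the reacting atoms form a ring of six, and its shape is exo.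

The saddle point and the minima on both sides were optimised at B3LYP-D3(BJ)/def2-SVP; the other levels are single points on these structures. How high is the barrier at the geometry's own level, and what do the other levels give for it and for the reaction energy? A convention comes before any energy: unless something else is named, an energy here is an electronic energy at B3LYP-D3(BJ)/def2-SVP in the gas phase, and a barrier is counted from the separated molecules. The optimisation yields an 11.6 kcal/mol barrier in electronic energy above the separated molecules at B3LYP-D3(BJ)/def2-SVP in the gas phase. The product side lies at a reaction energy of -31.5 kcal/mol in electronic energy between the separate, relaxed molecules of the two sides at B3LYP-D3(BJ)/def2-SVP in the gas phase. The next level gives an 18.6 kcal/mol barrier in electronic energy above the separated molecules at B3LYP/6-31G(d)//B3LYP-D3(BJ)/def2-SVP in the gas phase, and going from B3LYP-D3(BJ)/def2-SVP to B3LYP/6-31G(d)//B3LYP-D3(BJ)/def2-SVP, in electronic energy in the gas phase, raises the barrier, counted from the separated molecules, by 7.0 kcal/mol. Its product side comes out with a reaction energy of -23.3 kcal/mol in electronic energy between the separate, relaxed molecules of the two sides at B3LYP/6-31G(d)//B3LYP-D3(BJ)/def2-SVP in the gas phase. The remaining level has an 18.3 kcal/mol barrier in electronic energy above the separated molecules at ωB97M-V/def2-TZVP//B3LYP-D3(BJ)/def2-SVP in the gas phase, along with a reaction energy of -31.4 kcal/mol in electronic energy between the separate, relaxed molecules of the two sides at ωB97M-V/def2-TZVP//B3LYP-D3(BJ)/def2-SVP in the gas phase. As for the shift, going from B3LYP-D3(BJ)/def2-SVP to ωB97M-V/def2-TZVP//B3LYP-D3(BJ)/def2-SVP, in electronic energy in the gas phase, raises the barrier, counted from the separated molecules, by 6.7 kcal/mol.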